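The ring in which the bonds change holds five reacting atoms at the saddle point, and the drawn step `CC(C)[N:5]=[N+:2]=[N-:7].c1coc(C[C:4]#[CH:3])n1>>CC(C)[n:5]1[n:2][n:7][c:4](Cc2ncco2)[cH:3]1` names them: N5, N2, N7, C4 and C3. What can be read from the drawing alone? N5 carries the isopropyl group and N7 is the terminal nitrogen of the azide. C3 is the alkyne carbon that bears a hydrogen, and C4 carries the methylene group with the oxazole ring. Two bonds form, N5-C3 and N7-C4, and N2 stands between N5 and N7 in the product. The step drawn here, read from left to right, is a 1,3-dipolar cycloaddition of an azide to an alkyne.

A careful reader asks next where any number for this step comes from. The saddle point and the minima on both sides were optimised at B3LYP-D3(BJ)/def2-SVP, and each other level here is a single point on those geometries. Three questions are open. What does each change of level do to the barrier? How high is the barrier at each level? What reaction energy belongs to each level? The level is B3LYP-D3(BJ)/def2-SVP in the gas phase, the energies are given in electronic energy and a barrier is counted from the separated molecules, unless something else is named.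

The shifts come first, starting with the level that uses the same functional name with another basis set. Set against B3LYP-D3(BJ)/def2-SVP, B3LYP-D3(BJ)/def2-TZVP//B3LYP-D3(BJ)/def2-SVP raises the barrier, counted from the separated molecules, by 3.8 kcal/mol; both barriers are in electronic energy in the gas phase. And the remaining level? Set against B3LYP-D3(BJ)/def2-SVP, ωB97M-V/def2-TZVP//B3LYP-D3(BJ)/def2-SVP raises the barrier, counted from the separated molecules, by 5.6 kcal/mol; both barriers are in electronic energy in the gas phase.

A shift states a difference, and the height itself is still open. In the calculation, the barrier in electronic energy above the separated molecules in the gas phase, always with the saddle point and the minima on both sides as optimised at B3LYP-D3(BJ)/def2-SVP, comes to 13.5 kcal/mol at B3LYP-D3(BJ)/def2-SVP, 17.3 kcal/mol at B3LYP-D3(BJ)/def2-TZVP and 19.1 kcal/mol at ωB97M-V/def2-TZVP.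

Now the two sides of the step, taken in the same order of levels. Computed between them, the step shows a -78.1 kcal/mol reaction energy between the separate, relaxed molecules of the two sides, in electronic energy at B3LYP-D3(BJ)/def2-SVP in the gas phase. Next comes a -69.2 kcal/mol reaction energy between the separate, relaxed molecules of the two sides, in electronic energy at B3LYP-D3(BJ)/def2-TZVP//B3LYP-D3(BJ)/def2-SVP in the gas phase. The third entry is a -77.4 kcal/mol reaction energy between the separate, relaxed molecules of the two sides, in electronic energy at ωB97M-V/def2-TZVP//B3LYP-D3(BJ)/def2-SVP in the gas phase.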